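Here is the step as drawn: `O=C(C(F)(F)F)[C:5]#[N+:9][S-:3].[CH2:2]=[O:8]>>O=C(C(F)(F)F)[C:5]1=[N:9][S:3][CH2:2][O:8]1`. Two bonds have to form, C5-O8 and S3-C2. None breaks as drawn: O8-C2 drops to a single bond, and C5-N9, drawn triple on the left, is drawn double on the right. As drawn, from left to right, this step is a 1,3-dipolar cycloaddition of a nitrile sulfide to a carbonyl group. Partner A is `O=C([C:5]#[N+:9][S-:3])C(F)(F)F`, which bears S3, C5 and N9, and partner B is `[CH2:2]=[O:8]`, which bears C2 and O8.

What sits on the reacting atoms? On C5 you find a carbonyl group that carries a trifluoromethyl group, N9 has a formal plus charge, S3 has a formal minus charge, and C2 carries two hydrogens. The product is a five-membered ring. Now you have three questions to keep in mind. How far have the new bonds come at the saddle point, where does that point lie between the two ends, and what does it cost to get there?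

Start with the geometry. The optimised structure has lengths of 1.97 Å for C5-O8 and 2.59 Å for S3-C2 at the transition state. The ring ends up with C5-O8 measuring 1.36 Å at the product end of the path, and with S3-C2 measuring 1.87 Å.

What about the bonding? One convention for you here: bond orders are Wiberg bond orders in the IAO basis and charges are IAO charges, at B3LYP-D3(BJ)/def2-SVP. The bond order of C5-O8 at the transition state, 0.30, and that of S3-C2, 0.35, are about the same. On average the two forming bonds stand at 33% of their change in bond order at the transition state. And the two bonds that lose order? The calculation has a bond order of 2.13 for C5-N9 and a bond order of 1.61 for O8-C2. Where does that place the saddle point? This is an early transition state, and the path has a single stage.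

Which way does charge move between the partners? Partner A has given up 0.09 e of charge at the transition state, and partner B has taken up 0.09 e of charge at the transition state.

Now for the cost. Unless something else is named, an energy here is an electronic energy with zero-point energy at ωB97M-V/def2-TZVP on geometries from B3LYP-D3(BJ)/def2-SVP in the gas phase, and a barrier is counted from the separated molecules. How high is the climb? The step has a barrier of 5.7 kcal/mol in electronic energy with zero-point energy above the separated molecules at ωB97M-V/def2-TZVP//B3LYP-D3(BJ)/def2-SVP in the gas phase. What does it take to bend each partner into shape? The electronic distortion energy of partner B at B3LYP-D3(BJ)/def2-SVP in the gas phase, 3.5 kcal/mol, is smaller than that of partner A, 16.9 kcal/mol. Against that stands an electronic interaction energy of -18.5 kcal/mol between the two distorted partners at the transition state at B3LYP-D3(BJ)/def2-SVP in the gas phase. And where does the step end? You arrive at a reaction energy in electronic energy with zero-point energy between the separate, relaxed molecules of the two sides at ωB97M-V/def2-TZVP//B3LYP-D3(BJ)/def2-SVP in the gas phase that comes to -43.5 kcal/mol.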